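`O=C(C(F)(F)F)[C:2]#[N+:7][S-:1].c1coc([CH:5]=[O:8])n1`

The carbon C2 of the nitrile sulfide `O=C(C(F)(F)F)[C:2]#[N+:7][S-:1]` carries a trifluoroacetyl group through that group's ketone carbon, and it is triply bonded to N7, which bears the terminal sulfur S1. The aldehyde `c1coc([CH:5]=[O:8])n1` has its formyl carbon C5 bonded to the ring carbon that lies between the oxygen and the nitrogen of an oxazole ring, and C5 bears one hydrogen besides O8. The step as drawn is `O=C(C(F)(F)F)[C:2]#[N+:7][S-:1].c1coc([CH:5]=[O:8])n1>>O=C(C(F)(F)F)[C:2]1=[N:7][S:1][O:8][C@@H:5]1c1ncco1`. As drawn, from left to right, this step is a 1,3-dipolar cycloaddition of a nitrile sulfide to a carbonyl group. This way round is one of two ways in which these two partners could add; calculation alone does not settle which way such partners take in an experiment. In the drawing of the nitrile sulfide, N7 bears a formal positive charge and S1 a formal negative charge; the product `O=C(C(F)(F)F)[C:2]1=[N:7][S:1][O:8][C@@H:5]1c1ncco1` is drawn with neither charge. Two bonds form: C2-C5 joins the nitrile carbon to the formyl carbon, and S1-O8 joins the sulfur to the carbonyl oxygen. C5-O8 drops to a single bond, and C2-N7, a triple bond in the reactant, is a double bond in the product. The new ring has five members. C2, with two neighbours in the nitrile sulfide, has three in the product: N7, C5 and the ketone carbon of the trifluoroacetyl group. C5, with three neighbours in the aldehyde, has four different ones in the product: hydrogen, O8, C2 and the oxazole ring, and the drawing gives it one defined configuration. S1, terminal in the reactant, has N7 and O8 as its neighbours in the product. No structure was relaxed in a solvent model: each such model acts on the gas-phase geometries as they are; one level serves throughout, B3LYP-D3(BJ)/def2-SVP, and the energies are electronic; the zero of every barrier is the separated molecules. From the gas phase to a conductor-like polarizable continuum model of acetonitrile this step's barrier goes from 11.6 kcal/mol to 12.4 kcal/mol, a shift of +0.8 kcal/mol with the change of medium. Taking the 49 counted steps of the class together, the same change of medium shifts the barrier by +3.8 kcal/mol in the median, and by +2.1 kcal/mol to +5.4 kcal/mol in eight of ten; this step, itself not counted, lies below that span; this step carries the note above, and most steps with such a note were left out of such counts. When a further step of the class is taken up, the barrier in the gas phase plus 3.8 kcal/mol serves as the estimate of the one in the conductor-like model of acetonitrile, the margin being 1.7 kcal/mol, the farthest that the span runs from its median; the margin is on the shift alone, not on how true the continuum model is. This step's barrier by the rule is 11.6 kcal/mol plus 3.8 kcal/mol, which is 15.4 kcal/mol; the calculation in the conductor-like model of acetonitrile gives 12.4 kcal/mol, and that leaves 3.0 kcal/mol, outside the margin; without the 3.8 kcal/mol of the rule the gap is 0.8 kcal/mol, the smaller of the two: here the 3.8 kcal/mol takes the estimate further off.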